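`COC(OC)[C@:3](C)([CH2:6][CH:1]=[CH2:7])[CH:9]=[CH2:2]`

Start at C3: a saturated carbon with no hydrogen and four different carbon groups on it, as drawn in `COC(OC)[C@:3](C)([CH2:6][CH:1]=[CH2:7])[CH:9]=[CH2:2]`. Those four are a methyl group, a dimethoxymethyl group, a vinyl arm made of C9 and C2, and an allyl arm that runs from C6 through C1 to C7. So C3 is a stereocentre in the reactant. Now the neighbours. C6 is a plain methylene, C1 and C9 each carry one hydrogen, and C2 and C7 are terminal methylenes, so none of these five atoms holds a group beyond the chain itself. The two methoxy groups stand on the acetal carbon, one bond out from C3, and neither oxygen belongs to the reacting atoms.

Read along the chain, C7, C1, C6, C3, C9, C2 is six carbons with a double bond at each end and two saturated carbons, C6 and C3, in the middle. The two terminal carbons join: the new bond C7-C2 forms, and in the same step C6-C3 breaks. In that step C1-C6 rises to a double bond, C3-C9 rises to a double bond, C7-C1 drops to a single bond and C9-C2 drops to a single bond. At the saddle point the reacting atoms form a ring of six atoms, in a chair shape.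

The product is `COC(OC)/[C:3](C)=[CH:9]/[CH2:2][CH2:7][CH:1]=[CH2:6]`, an open-chain isomer with no ring and again two carbon-carbon double bonds. C3 is now an alkene carbon and no longer a stereocentre; the methyl group and the dimethoxymethyl group both stay on it, unchanged. C9 carries one hydrogen and the rest of the chain. The atoms of that chain are C2, C7, C1 and C6: C2 and C7 are methylenes, C1 carries one hydrogen, and C6 is a terminal methylene.

A card of this reaction's class is counted over 32 reactions that we have computed ourselves, each with a path that joins its two ends; each is, as drawn, a Cope rearrangement; all of them are computed here along the path that passes through a chair-shaped saddle point and forms the new stereogenic double bond in the (E) form, start from a 3,3-disubstituted 1,5-diene, and vary in the second group on the saturated carbon that bears a methyl group. Energies are electronic energies at ωB97M-V/def2-TZVP//B3LYP-D3(BJ)/def2-SVP in the gas phase; a barrier counts from the minimum at the reactant end of the path. From 33.5 kcal/mol to 37.9 kcal/mol run the middle eight tenths of the card's barriers; the median of all is 35.0 kcal/mol. With each member left out in turn, the median of the others misses its barrier by 1.7 kcal/mol on the mean and comes within two kcal/mol for 59% of them. The card's estimate for this reaction, made without it, comes to 35.2 kcal/mol. Computed for this reaction itself, the barrier is 34.9 kcal/mol. This barrier lies inside the span in which eight of ten of the card's barriers lie. The estimate is 0.3 kcal/mol too high; this miss is smaller than the card's mean error, 1.7 kcal/mol. At the saddle point, C7-C2: between 2.13 Å and 2.23 Å in eight of ten of the card's reactions, 2.19 Å by the card's estimate, 2.14 Å in the calculation; C6-C3: between 2.11 Å and 2.17 Å in eight of ten of the card's reactions, 2.14 Å by the card's estimate, 2.12 Å in the calculation. The saddle point is central, judged by how far the bond changes have come.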